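`C/[N+:6]([CH2-:7])=[CH:1]\C#N.COC[CH:3]=[CH2:4]>>COC[C@H:3]1[C@@H:1](C#N)[N:6](C)[CH2:7][CH2:4]1`

`C/[N+:6]([CH2-:7])=[CH:1]\C#N.C[CH:3]=[CH2:4]>>C[N:6]1[CH2:7][CH2:4][C@H:3](C)[C@@H:1]1C#N`

The two reactions shown share their class: either one, taken from left to right as drawn, is a 1,3-dipolar cycloaddition of an azomethine ylide to an alkene.

The one change sits on the alkene: the methoxymethyl member carries a methoxymethyl group on C3, and the methyl member carries a methyl group on that same carbon. On the left-hand side of each reaction stand two molecules. One is the same in both members: an azomethine ylide with a cyano group on C1, a methyl group on N6 and a methylene end at C7, drawn with a double bond between C1 and N6, a positive charge on N6 and a negative charge on C7. The other is the alkene, with C3 double-bonded to the terminal carbon C4. On the right-hand side stands one molecule, a saturated five-membered ring holding one nitrogen. Two bonds are new there, C1-C3 and C7-C4. C3-C4 drops to a single bond, the drawn carbon-nitrogen double bond is a single bond on the right, and the charges on N6 and C7 are gone. The changed group sits directly on C3 on both sides, an atom whose bonds change. On the right, C3 is a ring carbon bonded to C1 and C4, and the group stands outside the ring. In the methoxymethyl group, the oxygen stands one carbon away from C3.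

Two reaction energies within 1.0 kcal/mol of each other are too close to call; otherwise the more negative one is named as the lower; right-hand side less left-hand side, taken between the separate, relaxed molecules of the two sides: that is either member's reaction energy; what is compared throughout is the electronic reaction energy in the gas phase; the structures of reactants and products were optimised once, at B3LYP-D3(BJ)/def2-SVP, and both levels use them.

For the reaction energy at M06-2X/def2-TZVP the calculation returns -63.3 kcal/mol for the methoxymethyl member and -59.0 kcal/mol for the methyl member, so that the methoxymethyl member lies 4.3 kcal/mol lower.

The reaction energies at ωB97M-V/def2-TZVP are -67.9 kcal/mol (the methoxymethyl member) and -63.6 kcal/mol (the methyl member): the methoxymethyl member is lower in reaction energy by 4.3 kcal/mol.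

On paper, the methyl member's reaction forwards and the methoxymethyl member's backwards add up to an exchange, whose energy is the methyl member's reaction energy less the methoxymethyl member's.

The step from M06-2X/def2-TZVP to ωB97M-V/def2-TZVP changes the reaction energy of the methoxymethyl member by -4.6 kcal/mol and that of the methyl member by -4.6 kcal/mol: the difference stays at +4.3 kcal/mol, the same to the tenth.

The count for this class covers 603 pairs built from 487 reactions: a pair's difference changes by a median of 0.3 kcal/mol, against 4.4 kcal/mol for a reaction energy alone, both as sizes; in eight pairs out of ten the change is 0.7 kcal/mol or less; ranking is possible at M06-2X/def2-TZVP for 473 pairs: at ωB97M-V/def2-TZVP the ranking comes out the same in 445, opposite in none, too close to call in 28; the pairs counted for the class include this pair.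

If a further pair from the class is to be judged, carry the difference at M06-2X/def2-TZVP over unchanged; eight times out of ten the difference at ωB97M-V/def2-TZVP lies within 0.7 kcal/mol of that; the ranking is kept in 445 of 473 ranked pairs; for a single reaction energy the median shift is 4.4 kcal/mol: at least twice a difference's 0.3 kcal/mol; the 0.7 kcal/mol reflects how the differences scatter, not how accurate either level is.

The rule holds exactly here: the difference is the same to the tenth at both settings; and the methoxymethyl member keeps the lower reaction energy from M06-2X/def2-TZVP to ωB97M-V/def2-TZVP.

How often such an estimate holds was counted on some computed cases of the class; for further cases it may hold less often.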